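`C=CC[N:6]=[N+:4]=[N-:3].C[C:7](C=O)=[CH2:8]`

What does the group on C7 change when formyl gives way to hydroxymethyl, in a reaction where C7 itself takes on a new bond? Let us put the formyl member on the board: `C=CC[N:6]=[N+:4]=[N-:3].C[C:7](C=O)=[CH2:8]>>C=CC[N:6]1[N:4]=[N:3][CH2:8][C@:7]1(C)C=O`. In the hydroxymethyl member the partner of `C=CC[N:6]=[N+:4]=[N-:3]` is `[CH2:8]=[C:7](C)CO`, and everything else stays as drawn. The three nitrogens N6, N4 and N3 form a chain, and its two ends add to the double bond C7-C8. N6-C7 forms at one end of the chain and N3-C8 forms at the other, and a ring of five atoms closes. C7 also carries a methyl group in both members. So the group we vary stands directly on an atom that gains a bond, while C8, the methylene end, sits next to that atom.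

That leaves three questions on the board. Does the barrier change between the members, and in which direction? Which of the two new bonds answers to the change, the one at C7 or the one at C8? And does the end of the step shift too?

We now turn to the calculation, and here the level is ωB97M-V/def2-TZVP//B3LYP-D3(BJ)/def2-SVP in the gas phase, energies are told in electronic energy and a barrier is measured from the separated molecules, save where something else is named. Starting with the barrier, from the formyl member to the hydroxymethyl member the barrier in electronic energy above the separated molecules at ωB97M-V/def2-TZVP//B3LYP-D3(BJ)/def2-SVP in the gas phase goes up by 1.6 kcal/mol, from 18.5 kcal/mol to 20.1 kcal/mol.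

Now we look inside the two transition states. In each, the reacting atoms form a ring of five atoms. In the formyl member the carbonyl group on C7 is s-trans, with its oxygen on the side of its bond to C7 away from the double bond C7-C8. The bond orders are of Wiberg's kind, in the IAO basis, at B3LYP-D3(BJ)/def2-SVP, and the transition state is early in both members.

We begin where the change was made, at C7. The bond to ask about is N6-C7, and with it the mean of the two forming bonds. The two members are about the same in the mean share of their change in bond order that the two forming bonds have made and the share of its change in bond order that N6-C7 has made, all at the transition state. How far has N3-C8 come, out at the methylene end? The share of its change in bond order that N3-C8 has made at the transition state of the hydroxymethyl member, 38%, is smaller than that at the transition state of the formyl member, 44%. How evenly do the two new bonds change across the ring? The synchronicity at the transition state of the hydroxymethyl member, 0.90, is larger than that at the transition state of the formyl member, 0.81.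

Now the end of the step, where the products are `C=CC[N:6]1[N:4]=[N:3][CH2:8][C@:7]1(C)C=O` and `C=CC[N:6]1[N:4]=[N:3][CH2:8][C@:7]1(C)CO`, each with its ring closed and the group still on C7. The reaction energy in electronic energy between the separate, relaxed molecules of the two sides at ωB97M-V/def2-TZVP//B3LYP-D3(BJ)/def2-SVP in the gas phase for the formyl member, -28.3 kcal/mol, is higher than that for the hydroxymethyl member, -33.3 kcal/mol. We close with the barriers again: the barrier in electronic energy above the separated molecules at B3LYP-D3(BJ)/def2-SVP in the gas phase for the hydroxymethyl member, 12.5 kcal/mol, is higher than that for the formyl member, 11.3 kcal/mol.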